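I start with the drawing. The reaction is `CS(=O)(=O)[N:2]=[N+:5]=[N-:7].c1ccc([C:1]#[CH:4])nc1>>CS(=O)(=O)[n:2]1[n:5][n:7][c:1](-c2ccccn2)[cH:4]1`. The azide `CS(=O)(=O)[N:2]=[N+:5]=[N-:7]` has a sulfonyl group on N2, and N2 will bond to C4. The far end of the azide is N7, and it will bond to C1. N2-C4 forms. N7-C1 forms. The product ring has five atoms. C4 keeps its hydrogen. C1 carries the group I care about. In `C#Cc1ccccn1` that group is 2-pyridyl. In `C#CB(OC)OC` it is dimethoxyboryl. The azide is the same in both. That is the one change, and it sits directly on an atom that gains a bond.

What would the structures lead a forecaster to say? The forecaster reasoned that the sulfonyl group would drain the azide. The barrier should then hang on how readily the alkyne gives electrons to the azide. The forecaster expected the 2-pyridyl group to pull the filled pi level of the alkyne down a little. That group would also give up some conjugation as the alkyne bends at C1. A fairly ordinary barrier should result. The boron would bring an empty p orbital right onto C1. The forecaster thought that orbital would polarise the triple bond. The boron might also attract the terminal nitrogen and pull the partners together. The forecaster concluded that the dimethoxyboryl member would reach its transition state more easily by more than a trace.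

Energies are given in electronic energy at ωB97M-V/def2-TZVP//B3LYP-D3(BJ)/def2-SVP in the gas phase and a barrier is counted from the separated molecules, unless something else is named. The blind forecast that the dimethoxyboryl member would have the lower barrier holds: the barrier in electronic energy above the separated molecules at ωB97M-V/def2-TZVP//B3LYP-D3(BJ)/def2-SVP in the gas phase for the 2-pyridyl member, 20.0 kcal/mol, is higher than that for the dimethoxyboryl member, 17.4 kcal/mol. Between the two members, the barrier in electronic energy above the separated molecules at ωB97M-V/def2-TZVP//B3LYP-D3(BJ)/def2-SVP in the gas phase of the 2-pyridyl member lies 2.6 kcal/mol above that of the dimethoxyboryl member. The blind forecast of 3.0 kcal/mol for the gap by which the dimethoxyboryl member would lie below the other, both barriers taken in electronic energy above the separated molecules at ωB97M-V/def2-TZVP//B3LYP-D3(BJ)/def2-SVP in the gas phase, came out 0.4 kcal/mol too large, which counts as a hit.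

Now I open up each transition state. By bond order is meant the Wiberg bond order in the IAO basis, by charge the IAO charge, at B3LYP-D3(BJ)/def2-SVP. I begin with N7-C1, the bond at the changed carbon, and I keep N2-C4 beside it. N7-C1 at the transition state of the 2-pyridyl member, 2.27 Å, is longer than N2-C4, 2.09 Å. At the transition state of the 2-pyridyl member, N2-C4 and N7-C1 are about equally far along. I turn to the boron group. N2-C4 at the transition state of the dimethoxyboryl member, 2.08 Å, is shorter than N7-C1, 2.25 Å. At the transition state of the dimethoxyboryl member, N2-C4 and N7-C1 are about equally far along. Setting the pair side by side, the two members are about the same in the N2-C4 distance, the N7-C1 distance, the charge on N2 and the charge on N7, all at the transition state. As for the place on the path, the transition state is early in both members.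

That leaves the two alkyne carbons. I take the carbon that bears the group. The charge on C1 at the transition state of the 2-pyridyl member, -0.05 e, is more positive than that at the transition state of the dimethoxyboryl member, -0.17 e. Then I take its neighbour, the carbon with the hydrogen. The charge on C4 at the transition state of the 2-pyridyl member, -0.17 e, is more negative than that at the transition state of the dimethoxyboryl member, -0.14 e.

Where does the step end? The reaction energy in electronic energy between the separate, relaxed molecules of the two sides at ωB97M-V/def2-TZVP//B3LYP-D3(BJ)/def2-SVP in the gas phase for the 2-pyridyl member, -70.9 kcal/mol, is lower than that for the dimethoxyboryl member, -63.6 kcal/mol.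

I have one check left, on the energies of the geometry calculation: the barrier in electronic energy above the separated molecules at B3LYP-D3(BJ)/def2-SVP in the gas phase for the 2-pyridyl member, 14.7 kcal/mol, is higher than that for the dimethoxyboryl member, 11.2 kcal/mol.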